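Which bonds have to be made and broken in `CC(=O)[C:7]#[N+:5][O-:9].C[CH:4]=[CH2:2]>>CC(=O)[C:7]1=[N:5][O:9][C@H:4](C)[CH2:2]1`? Two bonds form, C7-C2 and O9-C4. None breaks outright. C7-N5 is drawn as a triple bond on the left of the arrow and as a double bond on the right, and C2-C4 drops to a single bond. N5 and O9 are joined on both sides of the arrow.

Which ends of the two molecules meet? The nitrile oxide has two termini, C7 and O9, with N5 between them. Propene has C2, its methylene end, and C4, which carries the methyl group. As drawn, C7 meets C2 and O9 meets C4.

Where do the formal charges go? In the nitrile oxide, N5 bears a formal plus and O9 a formal minus. In the product both atoms are neutral: N5 has a double bond to C7 and a single bond to O9, and O9 has single bonds to N5 and C4.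

What do the carbons carry in the product? C7 holds the acetyl group, N5 and C2. C2 is a methylene group between C7 and C4. C4 holds one hydrogen, the methyl group, O9 and C2. These are four different neighbours, so C4 is a stereocentre, and the product is drawn as one enantiomer.

Which parts stay as they are? The acetyl group and the methyl group stand on none of the bonds that change. No hydrogen moves: C2 keeps two and C4 keeps one.

What does the new skeleton look like? In the product as drawn, C7, N5, O9, C4 and C2 are linked in a ring of five atoms, three from the nitrile oxide and two from propene. At the transition state the reacting atoms form a ring of five atoms, and C7-C2 and O9-C4 form in the same step.

How high is the barrier of this step?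

No structure was relaxed in a solvent: each number there rests on single points at the gas-phase geometries and is set against the gas phase; energies are electronic, at B3LYP-D3(BJ)/def2-SVP, the barrier counted from the complex of the two partners; 0.5 kcal/mol or less counts as about the same. The calculation finds for this step a barrier of 10.4 kcal/mol in the gas phase. With the conductor-like model, acetonitrile raises the barrier by 0.3 kcal/mol; toluene raises it by 0.1 kcal/mol: both count as about the same as in the gas phase. With SMD, acetonitrile raises the barrier by 0.4 kcal/mol; toluene raises it by 0.3 kcal/mol: both count as about the same as in the gas phase. The conductor-like model and SMD lie within 0.5 kcal/mol of each other in the barrier, for each solvent.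

By charge is meant the IAO charge. The labelled atoms are C7, N5 and O9 of the nitrile oxide and C2 and C4 of propene, and at them C7-C2 and O9-C4 form, C7-N5 goes from the triple bond as drawn to a double bond, and C2-C4 drops to a single bond. The labelled atoms bear 0.20 e less charge, whatever its sign, at the transition state than at the reactant end of the path. In every 100 steps computed alike whose labelled atoms bear over 0.10 e less charge, signs aside, at the transition state, acetonitrile in the conductor-like model lowers the barrier in 31, raises it in 32 and leaves it about the same in 37: this step belongs to the 37 with about the same barrier; in SMD acetonitrile leaves this step's barrier about the same.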